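`Fc1c[c:1]2c(cc1-c1ccoc1)[c:9]([C:8](=[O:4])[O-:3])[n:10][o:5]2`

The two bonds before us are C8-C9 and N10-O5, and the whole change stands on the board: `Fc1c[c:1]2c(cc1-c1ccoc1)[c:9]([C:8](=[O:4])[O-:3])[n:10][o:5]2>>[O:4]=[C:8]=[O:3].Fc1c[c:1]([O-:5])c([C:9]#[N:10])cc1-c1ccoc1`. Both of them break, and the drawing shows no new bond between atoms that start apart. The step drawn here, read from left to right, is a Kemp decarboxylation, in which a 1,2-benzisoxazole-3-carboxylate loses carbon dioxide as the N-O bond breaks, drawn as one step.

Let us read the left side slowly. The heterocycle is a five-membered ring fused to a benzene ring. The carboxylate group, with C8 at its centre and the formal negative charge on O3, stands on C9, and C9 is doubly bonded to N10 in the drawing. O5 links N10 to C1 of the benzene ring. That benzene ring also carries a fluorine and a furan ring on neighbouring carbons, and neither stands on C1. On the right, C9-N10 rises to a triple bond, O3-C8 rises to a double bond in carbon dioxide, and the formal negative charge sits on O5.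

So we have questions on the board. Do the two bonds go in one motion? Which of them runs ahead? Let us start with geometry. The reactant end of the path has a C8-C9 distance of 1.53 Å at the reactant end of the path and an N10-O5 distance of 1.41 Å. The saddle point shows lengths of 1.79 Å for C8-C9 and 2.10 Å for N10-O5 at the transition state.

To go on we need a convention: by bond order is meant the Wiberg bond order in the IAO basis, by charge the IAO charge, at B3LYP-D3(BJ)/ma-def2-SVP (with p functions on hydrogen). How far has each breaking bond come? C8-C9 stands at 44% of its change in bond order at the transition state, and N10-O5 stands at 66% of its change in bond order. Along the path C8-C9 lags behind N10-O5. On the way to the triple bond, the calculation has a bond order of 2.13 for C9-N10 at the transition state.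

How much negative charge has reached O5 at the saddle point? The atom carries a charge of -0.20 e on O5 at the reactant end of the path and a charge of -0.50 e on O5 at the transition state.

Where between reactant and product are we? The transition state is central. The path runs in one stage, with a synchronicity of 0.80 at the transition state.

Now, how high is this saddle point? Energies are given in electronic energy at ωB97M-V/def2-TZVP//B3LYP-D3(BJ)/ma-def2-SVP (with p functions on hydrogen) in a conductor-like polarizable continuum model of acetonitrile and a barrier is counted from the reactant at its lowest located minimum, unless something else is named; the geometries were optimised in that medium too. The climb comes out, in the calculation, as a 26.6 kcal/mol barrier at ωB97M-V/def2-TZVP//B3LYP-D3(BJ)/ma-def2-SVP (with p functions on hydrogen) in a conductor-like polarizable continuum model of acetonitrile, in electronic energy, above the reactant at its lowest located minimum. And where does the step end? The calculation closes it with a -25.7 kcal/mol reaction energy at ωB97M-V/def2-TZVP//B3LYP-D3(BJ)/ma-def2-SVP (with p functions on hydrogen) in a conductor-like polarizable continuum model of acetonitrile, in electronic energy, between the separate, relaxed molecules of the two sides.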